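A: Begin with what the forecaster could see. It had the two drawn structures, `N[C:4](N)=[N:2]O[C:7](=O)[OH:3]` and `NC(N)(O)N1OC1=O`, the list of bonds that change, and the method and medium. It saw no energy, no length and no bond order.

B: And what do the drawings alone say?

A: The hydroxyl oxygen O3 leaves the carbonyl carbon C7 and ends on C4, the carbon that carries the two amino groups. C7-O3 breaks, C4-O3 forms, and C7-N2 forms. In the product N2, its oxygen neighbour and C7 make a ring of three atoms, with the carbonyl oxygen still on C7. C4-N2, drawn double in the reactant, drops to a single bond.

B: How did the reasoning run from there?

A: The forecaster reasoned that the two amino groups would leave C4 a reluctant target for O3. It thought N2 would be a weak nucleophile toward C7. The forecaster judged that the small ring in the product should be costly to build. The step was therefore expected to be strongly endothermic, and the forecaster inferred that the transition state should look like the product.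

B: So it guessed short forming bonds?

A: Yes. It expected both new bonds to be already contracted at the saddle point, with the migration of O3 well along. With three bond changes in one event and a poor pairing of partners, the forecaster concluded that the barrier should be very high.

B: Then the geometry. Which atoms take part at the saddle point?

A: The reacting atoms C4, N2, C7 and O3 form a ring of four atoms there. The optimised saddle point has C7-N2 measuring 1.48 Å at the transition state, and its product value is C7-N2 measuring 1.38 Å at the product end of the path.

B: The verdict on that closure?

A: The blind forecast of 1.80 Å for C7-N2 at the transition state came out 0.32 Å too long.

B: And the migrating oxygen, between its two carbons?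

A: The oxygen stands with C4-O3 measuring 1.86 Å. On this distance, the forecast of 1.85 Å for C4-O3 came out 0.01 Å too short, which counts as a hit. For the bond that O3 gives up, C7-O3 at the transition state, 1.82 Å, is shorter than C4-O3, 1.86 Å.

B: Lengths are one gauge. What do the bond orders add?

A: A convention before them: bond orders are Wiberg bond orders in the IAO basis and charges are IAO charges, at B3LYP-D3(BJ)/def2-SVP. For the ring closure, C7-N2 has covered 79% of the way to its product bond order at the transition state. For the oxygen's new bond, C4-O3 has covered 42% of the way to its product bond order, and for its old one, C7-O3 has covered 62% of the way to its product bond order.

B: What of the sequence for the ring closure?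

A: Along the path C7-N2 changes before C4-O3, and along the path C7-N2 changes before C7-O3. The motion at the saddle point tells where the remaining work lies: of the stretching of the three forming and breaking bonds in the imaginary mode, C4-O3 makes up 51%, while of the stretching of the three forming and breaking bonds in the imaginary mode, C7-N2 makes up 3%.

B: What is the overall position?

A: On average the three forming and breaking bonds stand at 61% of their change in bond order at the transition state. As to where the saddle point lies, the blind forecast that the transition state would be late holds: this is a late transition state.

B: Now the energies. On what footing?

A: Throughout, energies are given in electronic energy at M06-2X/def2-TZVP//B3LYP-D3(BJ)/def2-SVP in the gas phase, unless something else is named, and a barrier is counted from the minimum at the reactant end of the path. The product end lies at a reaction energy of 40.5 kcal/mol in electronic energy between the minima at the two ends of the path at M06-2X/def2-TZVP//B3LYP-D3(BJ)/def2-SVP in the gas phase.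

B: How do the methods compare on the climb?

A: The geometry's own method yields a barrier of 69.4 kcal/mol in electronic energy above the minimum at the reactant end of the path at B3LYP-D3(BJ)/def2-SVP in the gas phase. A second functional returns a barrier of 68.5 kcal/mol in electronic energy above the minimum at the reactant end of the path at ωB97M-V/def2-TZVP//B3LYP-D3(BJ)/def2-SVP in the gas phase. The reference value is a barrier of 71.7 kcal/mol in electronic energy above the minimum at the reactant end of the path at M06-2X/def2-TZVP//B3LYP-D3(BJ)/def2-SVP in the gas phase.

B: And against that value?

A: The blind forecast of 50.0 kcal/mol for the barrier in electronic energy above the minimum at the reactant end of the path at M06-2X/def2-TZVP//B3LYP-D3(BJ)/def2-SVP in the gas phase came out 21.7 kcal/mol too low.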